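`O=[C:2]([CH:4]=[N+:1]=[N-:3])[CH2:8]C1OCCO1>>[N:3]#[N:1].O=[C:2]=[CH:4][CH2:8]C1OCCO1`

`COC(OC)[CH2:8][C:2](=O)[CH:4]=[N+:1]=[N-:3]>>COC(OC)[CH2:8][CH:4]=[C:2]=O.[N:1]#[N:3]`

As drawn, from left to right, either reaction is a Wolff rearrangement.

The single change between the two structures is the group on C8: a 1,3-dioxolan-2-yl ring in the 1,3-dioxolan-2-yl member, an open dimethoxymethyl group in the dimethoxymethyl member. Each reactant is a diazo ketone. The carbonyl carbon C2 is bonded to the methylene carbon C8 and to the diazo carbon C4; C4 bears one hydrogen and the nitrogen N1, and N3 is the terminal nitrogen. In both members the C8-C2 bond breaks, the C4-N1 bond breaks and the C8-C4 bond forms. C2-C4 rises to a double bond, and N1-N3 rises to a triple bond. In either group, the atom bonded to C8 is a carbon bearing two oxygen atoms. In the ring, a two-carbon bridge links these oxygens, closing five ring atoms; in the open group, each oxygen carries a methyl group. The changed group therefore stands directly on an atom that gains one bond and loses one. The products are dinitrogen, made up of N1 and N3, and a ketene, in which C4 is bonded to C8 and C2 keeps its oxygen.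

Which barrier is the lower is said only for gaps over 1.0 kcal/mol; the geometries come from the gas phase for both media; for either member a barrier is the height above the reactant at its lowest located minimum; all barriers here are electronic energies from one level, B3LYP-D3(BJ)/def2-SVP. The barriers in the gas phase are 44.4 kcal/mol for the 1,3-dioxolan-2-yl member and 43.4 kcal/mol for the dimethoxymethyl member; with 1.0 kcal/mol between the two, the barriers are too close to call. In a conductor-like polarizable continuum model of toluene the calculation gives 44.2 kcal/mol for the 1,3-dioxolan-2-yl member and 42.9 kcal/mol for the dimethoxymethyl member: the two lie 1.3 kcal/mol apart, and the dimethoxymethyl member has the lower barrier. The change from the gas phase to the conductor-like model of toluene moves the 1,3-dioxolan-2-yl member's barrier by -0.2 kcal/mol and the dimethoxymethyl member's by -0.5 kcal/mol; the gap, the dimethoxymethyl member's barrier less the 1,3-dioxolan-2-yl member's, goes from -1.0 kcal/mol to -1.3 kcal/mol: a move of 0.3 kcal/mol. Taking the counted pairs of the class together, 65 pairs of 69 reactions, a single barrier moves by a median of 0.3 kcal/mol, the gap of a pair by a median of 0.2 kcal/mol, signs left aside; eight of ten gaps stay within 0.3 kcal/mol; 24 of the pairs have a gap that is called in the gas phase: in the conductor-like model of toluene the order is kept in 23 of these, turned round in none and too close to call in 1; the class's count takes in this pair too. As for a further pair of this class, the gap in the conductor-like model of toluene is usually found within 0.3 kcal/mol of the gap in the gas phase; against a gap's 0.2 kcal/mol, a barrier's own median move is 0.3 kcal/mol: more, but not twice as much; these numbers are on the change of medium alone, not on how true the continuum model is. Here the gap moves by 0.3 kcal/mol, which is within the allowance of 0.3 kcal/mol; too close to call in the gas phase, the pair's order is called in the conductor-like model of toluene: the dimethoxymethyl member has the lower barrier.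

How often such an estimate holds was counted on some computed cases of the class; for further cases it may hold less often.

On the same geometries the more reliable ωB97M-V/def2-TZVP gives gas-phase barriers of 32.4 kcal/mol for the 1,3-dioxolan-2-yl member and 32.3 kcal/mol for the dimethoxymethyl member.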